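`COC(=O)[N:3]=[N+:1]=[N-:8].C1CC([CH:5]=[CH2:2])C1`

Two new bonds have to be made, N3-C2 and N8-C5, in this reaction: `COC(=O)[N:3]=[N+:1]=[N-:8].C1CC([CH:5]=[CH2:2])C1>>COC(=O)[N:3]1[N:1]=[N:8][C@H:5](C2CCC2)[CH2:2]1`. As drawn, from left to right, this step is a 1,3-dipolar cycloaddition of an azide to an alkene. On the left stands methyl azidoformate, an azide chain of N3, N1 and N8 with a plus charge drawn on N1 and a minus charge on N8. N3 carries the methoxycarbonyl group. Beside it stands vinylcyclobutane, a four-membered carbon ring with a two-carbon alkene on one ring carbon. In that alkene C2 is the methylene end, and C5 holds one hydrogen and the cyclobutane ring. On the right stands a single molecule built on a five-membered ring of N3, N1, N8, C5 and C2, in that order. N3 has three bonds in the product: to N1, to C2 and to the carbonyl carbon. N1 and N8 are joined by a double bond, and neither carries a formal charge. C5 is bonded to N8, C2, the cyclobutyl group and one hydrogen, and it is drawn as a stereocentre of one given hand. No bond is lost outright. N3-N1 drops to a single bond. C2-C5 drops to a single bond. By reaction energy is meant the difference between the separate, relaxed molecules of the two sides; only the level of the energy changes: the geometries are those of B3LYP-D3(BJ)/def2-SVP; the comparison is of electronic energies in the gas phase. From B3LYP-D3(BJ)/def2-SVP to ωB97M-V/def2-TZVP this step's reaction energy goes from -31.6 kcal/mol to -33.0 kcal/mol: the reaction energy shifts by -1.4 kcal/mol. Over 636 counted steps of this class, the same change of level shifts the reaction energy by -2.8 kcal/mol in the median, by -3.9 kcal/mol to -1.6 kcal/mol in eight of ten; among those counted, this step lies over that span. For a further step in this class, the estimate of the reaction energy at ωB97M-V/def2-TZVP is the value at B3LYP-D3(BJ)/def2-SVP less 2.8 kcal/mol, give or take 1.2 kcal/mol, as far as that span reaches from the median; such a margin covers the move from one level to the other and says nothing of the error left at the second. For this step the rule yields -31.6 kcal/mol less 2.8 kcal/mol, that is -34.4 kcal/mol; the calculation at ωB97M-V/def2-TZVP has -33.0 kcal/mol; the difference, 1.4 kcal/mol, is outside the margin.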